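Which groups sit on the reacting atoms? The step as drawn is `C1C[C:5](=[CH2:3])[C:6]1=[CH2:4].c1coc(C[CH:9]=[O:2])n1>>c1coc(C[C@@H:9]2[CH2:4][C:6]3=[C:5](CC3)[CH2:3][O:2]2)n1`. In the first molecule, `[CH2:4]=[C:6]1CC[C:5]1=[CH2:3]`, C3 and C4 are methylene ends, double-bonded to C5 and C6, and C5 and C6 are neighbours in a four-membered ring. The second molecule, `[O:2]=[CH:9]Cc1ncco1`, is an aldehyde: C9 carries O2 by a double bond and one hydrogen, and its other neighbour is a methylene group joined to a five-membered ring with one oxygen and one nitrogen.

Which bonds change? C4-C9 and C3-O2 form. C4-C6, C5-C3 and C9-O2 each drop to a single bond, and C6-C5 rises to a double bond. The reacting atoms form a ring of six atoms at the transition state, in the exo arrangement.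

As drawn, from left to right, this step is a hetero-Diels-Alder reaction of a diene with a heterodienophile.

What would one expect from the structures? The forecaster reasoned that the ring held the two double bonds ready for reaction, so the diene would need no rotation. It reasoned that the carbonyl pi bond was strong and polar. The forecaster judged that a diene without donor groups would offer it only a modest electronic match. An aldehyde partner should then cost considerably more than an all-carbon one. For the whole step, the forecaster reasoned that trading two pi bonds for two sigma bonds would pay. It expected the lost carbonyl pi bond and the new cyclobutene to take back part of that gain. The step should still run downhill.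

How high is the barrier? The first energy needs its terms: here the level is ωB97M-V/def2-TZVP//B3LYP-D3(BJ)/def2-SVP in the gas phase, energies are told in electronic energy and a barrier is measured from the separated molecules, save where something else is named. The calculation arrives at a barrier of 24.4 kcal/mol at ωB97M-V/def2-TZVP//B3LYP-D3(BJ)/def2-SVP in the gas phase, in electronic energy, above the separated molecules. The blind forecast of 27.0 kcal/mol for the barrier in electronic energy above the separated molecules at ωB97M-V/def2-TZVP//B3LYP-D3(BJ)/def2-SVP in the gas phase turned out 2.6 kcal/mol too high.

How far does that number depend on the level? One set of structures, the saddle point and the minima on both sides as optimised at B3LYP-D3(BJ)/def2-SVP, gives a barrier in electronic energy above the separated molecules in the gas phase of 19.1 kcal/mol at B3LYP-D3(BJ)/def2-SVP, 18.9 kcal/mol at PBE0-D3(BJ)/def2-TZVP, 22.7 kcal/mol at ωB97X-D/def2-SVP, 25.2 kcal/mol at ωB97X-D/def2-TZVP and 24.4 kcal/mol at ωB97M-V/def2-TZVP. Starting from the level of the geometries, from B3LYP-D3(BJ)/def2-SVP to PBE0-D3(BJ)/def2-TZVP//B3LYP-D3(BJ)/def2-SVP the barrier, counted from the separated molecules, moves by 0.2 kcal/mol: the two values count as about the same; both barriers are in electronic energy in the gas phase. With the next functional, from B3LYP-D3(BJ)/def2-SVP to ωB97X-D/def2-SVP//B3LYP-D3(BJ)/def2-SVP the barrier, counted from the separated molecules, rises by 3.6 kcal/mol; both barriers are in electronic energy in the gas phase. Keeping that functional and enlarging the basis, from B3LYP-D3(BJ)/def2-SVP to ωB97X-D/def2-TZVP//B3LYP-D3(BJ)/def2-SVP the barrier, counted from the separated molecules, rises by 6.1 kcal/mol; both barriers are in electronic energy in the gas phase.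

What does a surrounding continuum do to the barrier? Going from the gas phase to a conductor-like polarizable continuum model of acetonitrile at B3LYP-D3(BJ)/def2-SVP, in electronic energy, raises the barrier, counted from the separated molecules, by 2.2 kcal/mol. Next, going from the gas phase to the SMD (solvation model based on density) continuum model of acetonitrile at B3LYP-D3(BJ)/def2-SVP, in electronic energy, raises the barrier, counted from the separated molecules, by 1.8 kcal/mol. Then, going from the gas phase to a conductor-like polarizable continuum model of toluene at B3LYP-D3(BJ)/def2-SVP, in electronic energy, raises the barrier, counted from the separated molecules, by 1.1 kcal/mol. Finally, going from the gas phase to the SMD (solvation model based on density) continuum model of toluene at B3LYP-D3(BJ)/def2-SVP, in electronic energy, moves the barrier, counted from the separated molecules, by 0.8 kcal/mol: the two values count as about the same.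

Where does the step lead? The path ends in a -18.5 kcal/mol reaction energy at ωB97M-V/def2-TZVP//B3LYP-D3(BJ)/def2-SVP in the gas phase, in electronic energy, between the minima at the two ends of the path. The path also shows a -14.5 kcal/mol reaction energy at B3LYP-D3(BJ)/def2-SVP in the gas phase, in electronic energy, between the minima at the two ends of the path. The separated sides show a -25.2 kcal/mol reaction energy at ωB97M-V/def2-TZVP//B3LYP-D3(BJ)/def2-SVP in the gas phase, in electronic energy, between the separate, relaxed molecules of the two sides. The blind forecast of -18.0 kcal/mol for the reaction energy in electronic energy between the separate, relaxed molecules of the two sides at ωB97M-V/def2-TZVP//B3LYP-D3(BJ)/def2-SVP in the gas phase turned out 7.2 kcal/mol too high.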